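Notes on `O=[C:6]=[CH:7]F.FC(F)[CH:2]=[O:5]>>O=[C:6]1[C@H:7](F)[C@H:2](C(F)F)[O:5]1`, groups at the reacting atoms: C7 carries one fluorine and one hydrogen, and C2 carries one hydrogen and the difluoromethyl group. The step drawn here, read from left to right, is a [2+2] cycloaddition of a ketene with a carbonyl compound to a beta-lactone. Left side, two molecules: `O=[C:6]=[CH:7]F` is fluoroketene, with C7 double-bonded to C6 and C6 double-bonded to an unlabelled oxygen; `[O:5]=[CH:2]C(F)F` is difluoroacetaldehyde, with C2 double-bonded to O5. Right side, one molecule: `O=[C:6]1[O:5][C@@H:2](C(F)F)[C@H:7]1F`. It holds a four-membered ring. New on the product side are C7-C2 and C6-O5. No atom leaves the skeleton and no bond is gone outright. C7-C6 drops to a single bond. C2-O5 drops to a single bond as well. C6 is now the lactone carbonyl carbon, with the unlabelled oxygen outside the ring. C7 and C2 are both drawn as stereocentres in the product, each with its configuration specified. The comparison is of electronic energies in the gas phase; the two levels differ in how the energy is computed, not in the structures: the geometries are those of B3LYP-D3(BJ)/def2-SVP; each reaction energy is taken between the separate, relaxed molecules of the two sides. This step's reaction energy is -46.7 kcal/mol at M06-2X/def2-TZVP and -47.5 kcal/mol at ωB97M-V/def2-TZVP: a shift of -0.8 kcal/mol. Within the class, over 383 counted steps, shifts run from -2.2 kcal/mol to -1.2 kcal/mol in eight cases of ten, with a median of -1.7 kcal/mol; this step is among those counted and lies over that span. For a further step of this class, take 1.7 kcal/mol off its reaction energy at M06-2X/def2-TZVP to estimate the one at ωB97M-V/def2-TZVP, allowing 0.5 kcal/mol, that span's farthest reach from its median; what the margin covers is the shift's spread among the counted steps, not the error of either level. Worked on this step, -46.7 kcal/mol less 1.7 kcal/mol makes -48.4 kcal/mol; the calculation at ωB97M-V/def2-TZVP has -47.5 kcal/mol; the difference, 0.9 kcal/mol, is outside the margin.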